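Question: how does the step below run from its reactant end to its product end, and how high is its barrier?

The step, with its reacting atoms labelled, is `C1CC1[N+:7](=[CH2:9])[O-:1].C[C:5]#[C:4]c1ccc(Br)cc1>>C[C:5]1=[C:4](c2ccc(Br)cc2)[CH2:9][N:7](C2CC2)[O:1]1`. The step drawn here, read from left to right, is a 1,3-dipolar cycloaddition of a nitrone to an alkyne.

At the reactant end of the path stand the two molecules drawn on the left. In the nitrone, C9 is a methylene end joined by a double bond to N7. N7 carries the cyclopropyl group and the positive formal charge, and O1, joined to N7 by a single bond, carries the negative formal charge. In the alkyne, C4 and C5 are joined by a triple bond; C4 bears the para-bromophenyl ring and C5 bears a methyl group.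

Reading the two sides of the drawing against each other, two bonds form: C9-C4 and O1-C5. The methylene carbon C9 goes to the ring-bearing C4, and O1 goes to the methyl-bearing C5. C9-N7 drops to a single bond, and C4-C5 goes from a triple bond to a double bond. The product holds a ring of five atoms: O1, N7, C9, C4 and C5. In that ring, C5 carries the methyl group, C4 the para-bromophenyl ring and N7 the cyclopropyl group, and neither N7 nor O1 bears a formal charge.

Now the path itself. The setting, unless another is named: electronic energy, B3LYP-D3(BJ)/def2-SVP, the gas phase, with a barrier measured from the complex of the two partners. By bond order is meant the Wiberg bond order in the IAO basis.

The distances to look at are those of the two new bonds, C9-C4 and O1-C5, and at 2% of the stretch of the path in which the bonds change, the electronic energy at B3LYP-D3(BJ)/def2-SVP in the gas phase is 9.9 kcal/mol above the complex of the two partners, with C9-C4 at 2.71 Å (bond order 0.05), O1-C5 at 2.48 Å (0.06).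

Where does the transition state lie on the way? 43% of the stretch of the path in which the bonds change lies before the transition state.

How far have the bond changes come at that saddle point? Judged by how far the bond changes have come at the transition state, 33% on average (under 40% early, over 60% late), the transition state is early; the per cent of the stretch says where it lies on the way, which is another measure.

How high is the transition state? The calculation gives a barrier of 19.1 kcal/mol above the complex of the two partners, in electronic energy at B3LYP-D3(BJ)/def2-SVP in the gas phase. Beside it stands a barrier of 20.9 kcal/mol above the complex of the two partners, in electronic energy at ωB97M-V/def2-TZVP//B3LYP-D3(BJ)/def2-SVP in the gas phase.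

The path runs in one stage.

The atoms to look at now are again C9 with C4 and O1 with C5. At 96% of the stretch of the path in which the bonds change, the electronic energy at B3LYP-D3(BJ)/def2-SVP in the gas phase is 21.8 kcal/mol below the complex of the two partners, with C9-C4 at 1.57 Å (bond order 0.94), O1-C5 at 1.45 Å (0.97). The path goes on beyond the point at 96% of that stretch: the energy there is still 15.7 kcal/mol above the minimum at the product end of the path. The step has a reaction energy of -37.5 kcal/mol between the minima at the two ends of the path, in electronic energy at B3LYP-D3(BJ)/def2-SVP in the gas phase.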